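Let us start with what the board shows. In `CCOc1ccc[n:6]c1` a six-membered ring holds one nitrogen atom and carries an ethoxy group. That nitrogen is N6, it bears no substituent, and one ring carbon stands between it and the ring carbon with the ethoxy group. In `CC(=O)[CH2:3][Br:4]` the methylene carbon C3 holds Br4 and stands next to a carbonyl carbon, and that carbonyl carbon also carries a methyl group.

We write the step out in full: `CCOc1ccc[n:6]c1.CC(=O)[CH2:3][Br:4]>>CCOc1ccc[n+:6]([CH2:3]C(C)=O)c1.[Br-:4]`.

As drawn, from left to right, this step is a Menshutkin-type alkylation of an azine at nitrogen by an alkyl halide.

Reading the two sides, N6-C3 forms and C3-Br4 breaks. N6 carries a formal positive charge on the right, and Br4 stands there as bromide.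

What should happen, from these structures alone? The forecaster pictured N6 attacking C3 and displacing bromide in a single concerted event. It expected one transition state and no intermediate. The forecaster reasoned that the carbon-bromine bond was long and weak, and it judged that C3-Br4 would change before N6-C3. The forecaster argued that charge separation was being created, so the transition state should be late. For the barrier the forecaster reasoned from a neutral ring nitrogen and an activated bromo ketone. The forecaster thought that bromide would be a good leaving group, and it reasoned that a polar medium should stabilise the developing charges.

Now we turn to the calculation, and two conventions come first: energies are given in electronic energy at B3LYP-D3(BJ)/ma-def2-SVP (with p functions on hydrogen) in a conductor-like polarizable continuum model of acetonitrile, unless something else is named, and a barrier is counted from the complex of the two partners; the geometries were optimised in that medium too. Bond orders are Wiberg bond orders in the IAO basis.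

We walk along the path from the complex and keep our finger on N6-C3 and C3-Br4. 3% into the stretch of the path in which the bonds change, the electronic energy at B3LYP-D3(BJ)/ma-def2-SVP (with p functions on hydrogen) in a conductor-like polarizable continuum model of acetonitrile stands at 3.3 kcal/mol above the complex of the two partners; N6-C3 is 2.51 Å long (bond order 0.06), C3-Br4 is 2.05 Å long (0.87).

Where does the transition state lie? The transition state lies at 40% of the stretch of the path in which the bonds change.

We read N6-C3 and C3-Br4 again at that place. 40% into the stretch of the path in which the bonds change, the electronic energy at B3LYP-D3(BJ)/ma-def2-SVP (with p functions on hydrogen) in a conductor-like polarizable continuum model of acetonitrile stands at 9.6 kcal/mol above the complex of the two partners; N6-C3 is 2.15 Å long (bond order 0.31), C3-Br4 is 2.40 Å long (0.51).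

The point at 40% of that stretch is not the path's end: its energy stands 36.0 kcal/mol above the minimum at the product end of the path. The calculation gives a reaction energy in electronic energy between the minima at the two ends of the path at B3LYP-D3(BJ)/ma-def2-SVP (with p functions on hydrogen) in a conductor-like polarizable continuum model of acetonitrile that comes to -26.4 kcal/mol.

How high is the climb to the saddle? We have a barrier in electronic energy above the complex of the two partners at B3LYP-D3(BJ)/ma-def2-SVP (with p functions on hydrogen) in a conductor-like polarizable continuum model of acetonitrile that comes to 9.6 kcal/mol. Beside it stands a barrier in electronic energy above the complex of the two partners at ωB97M-V/def2-TZVP//B3LYP-D3(BJ)/ma-def2-SVP (with p functions on hydrogen) in a conductor-like polarizable continuum model of acetonitrile that comes to 15.3 kcal/mol.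

On the height of the barrier, the blind forecast of 17.0 kcal/mol for the barrier in electronic energy above the complex of the two partners at B3LYP-D3(BJ)/ma-def2-SVP (with p functions on hydrogen) in a conductor-like polarizable continuum model of acetonitrile lies 7.4 kcal/mol over the calculated value.

The blind forecast that the transition state would be late does not hold: judged by how far the bond changes have come, the transition state is early.

As to the sequence of N6-C3 and C3-Br4, the forecast that C3-Br4 would change before N6-C3 along the path has the numbers leaning in its favour: the bond orders put C3-Br4 ahead, though it does not lead by enough on every measure for a firm call.

The forecast that the path would run in one stage holds: along the path the bonds change in one stage.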